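Which bonds have to be made and broken in `CC[n:5]1[n:3][c:4](C)[o:9][c:1]1=O>>CC[N-:5][N+:3]#[C:4]C.O=[C:1]=[O:9]`, and how high is the barrier of this step?

As drawn, from left to right, this step is a loss of carbon dioxide from a 1,3,4-oxadiazol-2(3H)-one to a nitrile imine. Two bonds have to be broken, C4-O9 and N5-C1, both of them bonds of the ring. Two others have to be built up: C1-O9 rises to a double bond, and C4-N3 becomes a triple bond. Nothing joins two atoms that stand apart in the reactant, so the step takes one molecule to two and closes no new ring.

The reactant `CC[n:5]1[n:3][c:4](C)[o:9][c:1]1=O` is a single five-membered ring of two nitrogens, two carbons and one oxygen, and it carries no formal charge. Counted round the ring from N5, the atoms are N3, C4, O9 and C1, and C1 is joined back to N5. N5 bears the ethyl group. N3 bears no substituent. C4 bears the methyl group and is bonded to N3 and O9. C1 is the carbonyl carbon: beside O9 and N5 it carries an oxygen outside the ring, which stays on it throughout. Cutting the two ring bonds takes C1, O9 and the outer oxygen out of the ring as one unit.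

That unit is carbon dioxide, `O=C=O`. The open chain `C[C:4]#[N+:3][N-:5]CC` is what remains: its methyl-bearing C4 ends in the triple bond to N3, N3 bears the positive formal charge, and N5, with the ethyl group, bears the negative one.

Both barriers are electronic energies in the gas phase, counted from the reactant at its lowest located minimum, on geometries from B3LYP-D3(BJ)/def2-SVP. At M06-2X/def2-TZVP this step's barrier is 58.5 kcal/mol, at ωB97M-V/def2-TZVP 59.9 kcal/mol: a move by +1.4 kcal/mol. That move has a median of +0.8 kcal/mol in its class (82 steps computed alike) and runs from +0.5 kcal/mol to +1.4 kcal/mol in eight of ten: this step lies at the upper edge of that span. The barrier at M06-2X/def2-TZVP with the class's median added came within 0.6 kcal/mol of the barrier at ωB97M-V/def2-TZVP in eight of ten or more of these steps: allow for as much on a next step of the class. On this step itself 58.5 kcal/mol with the median added gives 59.3 kcal/mol, 0.6 kcal/mol from the 59.9 kcal/mol at ωB97M-V/def2-TZVP: within that allowance; taken as it is, the barrier at M06-2X/def2-TZVP misses that at ωB97M-V/def2-TZVP by 1.4 kcal/mol; this step is itself among the 82 steps counted.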